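What barrier does the step `c1c(S(N)(=O)=O)ccc(c1C(N(C)C[C@@H]1[N:7](CC)CCC1)=O)OC.[Cl:5][CH2:1]C(NC)=O>>CC[N@@+:7]1([CH2:1]C(=O)NC)CCC[C@@H]1CN(C)C(=O)c1cc(S(N)(=O)=O)ccc1OC.[Cl-:5]` have, and how long are its two changing bonds at the saddle point?

The forecaster could see the structures, the bonds that change and the question, and it could see no number of the calculation. N7 is the ring nitrogen of the substrate and bears an ethyl group. C1 of the chloroacetamide carries Cl5 and stands next to the amide carbonyl. N7-C1 forms and C1-Cl5 breaks, so two neutral reactants give a cation with a positive N7 beside chloride. In kind, the step is a substitution of halide by a tertiary amine.

The forecaster reasoned that N7 would reach C1 from the back side and expel chloride. The forecaster reasoned that two neutral partners would become an ion pair with only the molecule itself to ease the growing charge separation. The forecaster argued that this should raise the barrier. The forecaster thought that the amide carbonyl beside C1 should lower the barrier, and that the amide hydrogen and the polar groups of the substrate should offer internal support. The forecaster judged that the groups around N7 should work against this at the new quaternary centre. The forecaster reasoned that the ring should pin back its substituents and keep the lone pair of N7 accessible. The forecaster concluded with a single figure for the barrier. The forecaster expected C1-Cl5 to be stretched beyond its normal length at the saddle point, and it expected N7-C1 to be longer than the final bond.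

Energies and geometries stem from the neural network potential OrbMol v2. Counting starts at the partners' complex, in gas-phase electronic energy, unless said otherwise.

The calculation gives the step a 26.4 kcal/mol barrier. The blind forecast of 22.0 kcal/mol for the barrier ended up 4.4 kcal/mol too low. The barrier comes from a single starting conformer.

How far have the two bonds changed at the transition state? The charges and the Wiberg bond orders were computed with GFN2-xTB. The saddle point carries an N7-C1 bond order of 0.35 at the saddle and a C1-Cl5 bond order of 0.48.

Now the distances, with the breaking bond taken up here. The reactant has C1-Cl5 of length 1.80 Å in the path's first minimum, and the saddle point has C1-Cl5 of length 2.34 Å at the transition state. The guess of 2.40 Å for C1-Cl5 turned out 0.06 Å too long.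

On the side of the new bond, the product has N7-C1 measuring 1.51 Å in the path's last minimum, and the saddle point has N7-C1 measuring 2.11 Å at the saddle point. The guess of 2.03 Å for N7-C1 was 0.08 Å too short. The potential imitates ωB97M-V in def2-TZVPD.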